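Which groups sit on or next to the reacting atoms of `C/[CH:5]=[S+:4]/[O-:3].O=C(c1ccco1)[CH:9]=[CH2:8]>>C[C@@H:5]1[S:4][O:3][CH2:8][C@@H:9]1C(=O)c1ccco1`? In `C/[CH:5]=[S+:4]/[O-:3]`, C5 carries a methyl group and one hydrogen and is doubly bonded to S4. S4 bears the formal positive charge and is singly bonded to O3, which bears the formal negative charge. In `[CH2:8]=[CH:9]C(=O)c1ccco1`, C8 is a methylene end doubly bonded to C9. C9 carries one hydrogen and a ketone carbonyl, whose other side is a furan ring, joined through the ring carbon next to the ring oxygen.

The step drawn here, read from left to right, is a 1,3-dipolar cycloaddition of a sulfine (a thiocarbonyl oxide) to an alkene.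

Which bonds are made, and between which atoms? C5 of the sulfine meets C9 of the alkene, and C5-C9 forms. O3 meets the methylene end, and O3-C8 forms. These are the two new bonds, and each joins one partner to the other.

What becomes of the two double bonds? C5-S4 drops to a single bond, and C9-C8 drops to a single bond.

What is new in the product? `C[C@@H:5]1[S:4][O:3][CH2:8][C@@H:9]1C(=O)c1ccco1` holds a five-membered ring of C5, S4, O3, C8 and C9, with sulfur and oxygen adjacent. S4 and O3 carry no formal charge in it, C8 is a ring methylene bound to O3, and C5 and C9 are drawn as stereocentres, with the methyl group on C5 and the furyl ketone on C9.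

What shape do the reacting atoms take at the saddle point? The calculation has them as a ring of five atoms, in an endo transition state, with the ketone carbonyl s-cis to the reacting C9-C8 double bond.

Barriers from the complex of the two partners, in electronic energy, in the gas phase, on geometries optimised at B3LYP-D3(BJ)/def2-SVP. Counted from the separated molecules this step's barrier at B3LYP-D3(BJ)/def2-SVP is 1.8 kcal/mol: the two first bind to a complex 8.6 kcal/mol below them, and it is from that complex that the climb to the saddle point starts; so the barriers here count from it. The depth of the complex is no sharp number here: in a double-zeta basis close partners borrow each other's basis functions, and that lowers both the complex and the transition state by a few kcal/mol against the separated molecules.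

The barrier of this step: 10.4 kcal/mol at B3LYP-D3(BJ)/def2-SVP; 18.2 kcal/mol at ωB97M-V/def2-TZVP; the move, +7.8 kcal/mol. Eight of ten of the 450 steps of its class computed alike show a move between +7.0 kcal/mol and +8.9 kcal/mol, with a median of +8.0 kcal/mol: this step lies inside that span. A next step of this class computed alike: its barrier at B3LYP-D3(BJ)/def2-SVP plus the class's median, give or take 1.0 kcal/mol, is what to expect at ωB97M-V/def2-TZVP: it held in eight of ten or more of these steps. This step's own sum, 18.4 kcal/mol, misses its barrier at ωB97M-V/def2-TZVP by 0.2 kcal/mol: within the allowance; taken as it is, the barrier at B3LYP-D3(BJ)/def2-SVP misses that at ωB97M-V/def2-TZVP by 7.8 kcal/mol; this step is itself among the 450 steps counted.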